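The groups at the reacting atoms can be read straight from the reaction as drawn: `N#CC[N:1]=[N+:8]=[N-:6].COC[C:4]#[CH:3]>>COC[c:4]1[n:1](CC#N)[n:8][n:6][cH:3]1`. The step drawn here, read from left to right, is a 1,3-dipolar cycloaddition of an azide to an alkyne. The azide is a chain of three nitrogen atoms, N1, N8 and N6, drawn with two double bonds, a formal positive charge on the central atom N8 and a formal negative charge on the outer atom N6. N1, the other outer atom, carries no formal charge and bears a cyanomethyl group: a methylene carbon that links N1 to the cyano group. N6 bears no substituent. The alkyne has its triple bond between C3 and C4. C3 is the terminal carbon and bears one hydrogen. C4 is the internal carbon and bears a methoxymethyl group: a methylene carbon that links C4 to the oxygen of a methoxy group. In each molecule, then, one methylene carbon stands between the substituted reacting atom and the cyano group or the oxygen. Two bonds form between the molecules. N1-C4 joins the substituted nitrogen end of the azide to the substituted carbon of the alkyne, and N6-C3 joins the unsubstituted nitrogen end to the hydrogen-bearing carbon. C4-C3, drawn as a triple bond in the alkyne, and N1-N8 and N8-N6, drawn as double bonds in the azide, all become bonds of a new five-membered triazole ring, in which N1 bears the cyanomethyl group, the neighbouring C4 bears the methoxymethyl group, and C3 keeps its hydrogen. Both barriers are electronic energies in the gas phase, counted from the separated molecules, on geometries from B3LYP-D3(BJ)/def2-SVP. 8.4 kcal/mol at B3LYP-D3(BJ)/def2-SVP, 13.5 kcal/mol at B3LYP-D3(BJ)/def2-TZVP: this step's barrier moves by +5.1 kcal/mol between the two. That move has a median of +3.6 kcal/mol in its class (125 steps computed alike) and runs from +3.0 kcal/mol to +4.8 kcal/mol in eight of ten: this step lies over the upper end of that span. In eight of ten or more of these steps the class's median, added to the barrier at B3LYP-D3(BJ)/def2-SVP, gave the barrier at B3LYP-D3(BJ)/def2-TZVP to within 1.2 kcal/mol: on a next step of the class computed alike allow for that much. Held against this step: the sum, 12.0 kcal/mol, lies 1.5 kcal/mol from the barrier at B3LYP-D3(BJ)/def2-TZVP, 13.5 kcal/mol: outside the allowance.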